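`C/[CH:8]=[N+:9](/C)[O-:7].CC[C:6](C)=[CH2:1]`

Notes on one saddle point and its many barriers. The ring in which the bonds change has five atoms: C8, N9 and O7 from one molecule, C1 and C6 from the other. Drawn out, the step is `C/[CH:8]=[N+:9](/C)[O-:7].CC[C:6](C)=[CH2:1]>>CC[C@:6]1(C)[O:7][N:9](C)[C@@H:8](C)[CH2:1]1`. On the left, N9 carries a formal plus charge and a methyl group, O7 a formal minus charge, and C8 a methyl group and a hydrogen. In the alkene, C1 is the methylene end, while C6 bears a methyl and an ethyl group. Two bonds form, C8-C1 and O7-C6, which closes the ring. C8-N9 drops to a single bond, C1-C6 drops to a single bond, and the formal charges are gone from the product. The step drawn here, read from left to right, is a 1,3-dipolar cycloaddition of a nitrone to an alkene. The calculation has an exo transition state, with methyl as the reference group on the alkene.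

So how high is the climb to that transition state? Which number do I quote when someone asks for the barrier, and what does it depend on? Which kind of energy, and which starting point?

Convention for these notes: unless the sentence names something else, read every energy as electronic energy at ωB97M-V/def2-TZVP on geometries from B3LYP-D3(BJ)/def2-SVP in the gas phase and every barrier as measured from the separated molecules. On that convention the step has a barrier of 16.1 kcal/mol at ωB97M-V/def2-TZVP//B3LYP-D3(BJ)/def2-SVP in the gas phase, in electronic energy, above the separated molecules.

Now go through the kinds of energy one at a time. Zero-point energy comes in with a barrier of 17.6 kcal/mol at ωB97M-V/def2-TZVP//B3LYP-D3(BJ)/def2-SVP in the gas phase, in electronic energy with zero-point energy, above the separated molecules. Enthalpy comes next, with a barrier of 16.9 kcal/mol at ωB97M-V/def2-TZVP//B3LYP-D3(BJ)/def2-SVP in the gas phase, in enthalpy, above the separated molecules. Moving to free energy, the calculation arrives at a barrier of 30.8 kcal/mol at ωB97M-V/def2-TZVP//B3LYP-D3(BJ)/def2-SVP in the gas phase, in free energy (harmonic, 1 atm), above the separated molecules. The treatment of low modes is the next thing to change, and the step then has a barrier of 31.1 kcal/mol at ωB97M-V/def2-TZVP//B3LYP-D3(BJ)/def2-SVP in the gas phase, in free energy (low modes after Grimme, 1 atm), above the separated molecules.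

One more definition to keep straight. For dissolved species, the standard state of a free energy is the reference concentration at which each species is taken when its free energy is quoted. Switching the standard state gives a barrier of 29.0 kcal/mol at ωB97M-V/def2-TZVP//B3LYP-D3(BJ)/def2-SVP in the gas phase, in free energy (harmonic, 1 M), above the separated molecules. With the low modes treated after Grimme, the entry is a barrier of 29.2 kcal/mol at ωB97M-V/def2-TZVP//B3LYP-D3(BJ)/def2-SVP in the gas phase, in free energy (low modes after Grimme, 1 M), above the separated molecules.

And where does the count start? A second starting point gives a barrier of 21.3 kcal/mol at ωB97M-V/def2-TZVP//B3LYP-D3(BJ)/def2-SVP in the gas phase, in electronic energy, above the complex of the two partners. The free-energy counterpart from the same complex is a barrier of 23.7 kcal/mol at ωB97M-V/def2-TZVP//B3LYP-D3(BJ)/def2-SVP in the gas phase, in free energy (low modes after Grimme, 1 atm), above the complex of the two partners. Counted from the complex of the two partners the barrier in electronic energy at B3LYP-D3(BJ)/def2-SVP in the gas phase is 7.8 kcal/mol higher than counted from the separated molecules. Keep basis-set superposition in mind: with a double-zeta basis, partners that sit close use each other's basis functions, so the complex and the saddle point both come out a few kcal/mol too low relative to the separated molecules.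

Last, where the step leads. The step has a reaction energy of -26.6 kcal/mol at ωB97M-V/def2-TZVP//B3LYP-D3(BJ)/def2-SVP in the gas phase, in electronic energy, between the minima at the two ends of the path. The path also has a reaction energy of -20.4 kcal/mol at B3LYP-D3(BJ)/def2-SVP in the gas phase, in electronic energy, between the minima at the two ends of the path.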